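As drawn, `[F:2][C:4][F:6].CC(C)(c1ccccc1)[C:3]#[CH:5]>>CC(C)(c1ccccc1)[C:3]1=[CH:5][C:4]1([F:2])[F:6]` puts two fluorines on C4, a hydrogen on C5, and on C3 a quaternary carbon carrying two methyl groups and a phenyl ring. The step drawn here, read from left to right, is an addition of a singlet carbene to an alkyne (a cyclopropene forms).

C4 belongs to `[F:2][C:4][F:6]`, difluorocarbene, and makes just two bonds, one to F2 and one to F6. C3 and C5 are the two ends of the triple bond of `[CH:5]#[C:3]C(C)(C)c1ccccc1`, a terminal alkyne: C5 is the end carbon and C3 the inner one. The methyl groups and the phenyl ring stand one bond away from C3, on the quaternary carbon. Two new bonds are drawn, C4-C5 and C4-C3, and both start from the one carbene carbon. C5-C3, a triple bond in the alkyne, is drawn as a double bond in `CC(C)([C:3]1=[CH:5][C:4]1([F:2])[F:6])c1ccccc1`. What is new there is a three-membered ring of C3, C4 and C5, a cyclopropene whose saturated carbon C4 bears both fluorines, while the ring double bond carries the hydrogen on C5 and the quaternary carbon on C3.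

Counted from the separated molecules: electronic energies, gas phase, geometries from B3LYP-D3(BJ)/def2-SVP throughout. This step's barrier is 10.3 kcal/mol at M06-2X/def2-TZVP and 12.2 kcal/mol at ωB97M-V/def2-TZVP: it moves by +1.9 kcal/mol. Computed alike, 112 steps of its class show a median move of +1.6 kcal/mol; eight of ten are found in the span from +1.0 kcal/mol to +1.9 kcal/mol: this step lies at the upper edge of that span. Add the class's median to a barrier at M06-2X/def2-TZVP: in eight of ten or more of these steps the sum lay within 0.6 kcal/mol of the barrier at ωB97M-V/def2-TZVP; on a next step of the class allow for as much. Left as they are, this step's two barriers are 1.9 kcal/mol apart; counting the median in, the sum is 11.9 kcal/mol, the distance 0.3 kcal/mol: within the allowance. This step belongs to the 112 steps counted.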